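Take the bonds in `C(=O)(C)Nc1cc(C(=O)OCCn2c(ncc2[N+]([O-])=O)C)c(OC[CH:8]=[CH2:4])[c:6]c1>>c1(cnc(n1CCOC(=O)c1c2[c:6](cc(NC(C)=O)c1)[CH2:4][CH:8]CO2)C)[N+]([O-])=O`: C4-C6 has to form, and no bond has to break. Compare the two sides and C4-C8 falls to a single bond. In kind, the step is an attack of an aryl radical on an allyl group that closes a six-membered ring.

What sits on and next to the reacting atoms? C6 is the radical carbon of the benzene ring. Its neighbour on one side carries the allyl oxygen, and the ring carbon beyond that carries the ester group. On the other side, an amide nitrogen stands on the ring carbon two positions from C6. C4 is the terminal methylene of the allyl group, and C8 is the alkene carbon joined to the methylene on oxygen. In the product C8 carries the unpaired electron.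

So what do you ask? How close are C4 and C6 in the transition structure? How long is C4-C8 there? How high is the climb, and where does the step finish?

Your reference for the alkene is a C4-C8 distance of 1.32 Å at the path's start. Now the new bond: the calculation yields C4-C6 at 2.32 Å in the transition structure and a C4-C8 distance of 1.35 Å at the saddle point. For comparison, the closed ring shows C4-C6 of length 1.51 Å at the end of the path and a C4-C8 distance of 1.48 Å at the product end.

For the energies, barriers start from the minimum at the start of the path, as gas-phase free energy (298 K and 1 atm, low modes after Grimme). OrbMol v2 (a neural network potential) produced both energies and geometries. How high is the climb, then? This step has a barrier that comes to 6.4 kcal/mol. And the balance between the two sides? You are left with a reaction energy that comes to -36.4 kcal/mol from start to end of the path. One starting conformer underlies the barrier. The potential was trained to match ωB97M-V/def2-TZVPD.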